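`CC(=O)OC[C:1](COC(C)=O)=[CH:6][CH2:4][N:5]=[N+:7]=[N-:2]>>CC(=O)OC[C:1](COC(C)=O)([CH:6]=[CH2:4])[N:2]=[N+:7]=[N-:5]`

`N#C[C:1](C#N)=[CH:6][CH2:4][N:5]=[N+:7]=[N-:2]>>N#C[C:1](C#N)([CH:6]=[CH2:4])[N:2]=[N+:7]=[N-:5]`

Read from left to right, both reactions drawn here are of one class: each is a [3,3]-sigmatropic shift of an allylic azide (Winstein rearrangement).

Both reactions share one reacting framework. A three-carbon allyl unit runs through C1, C6 and C4, with a double bond between C1 and C6. C6 carries one hydrogen, and C4 is a methylene carbon that holds the azide through N5. The azide runs N5, N7, N2, with the formal positive charge on N7 and the formal negative charge on N2. In both reactions N2-C1 forms and N5-C4 breaks. C6-C1 drops to a single bond, and C4-C6 rises to a double bond.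

The change between the two reactions lies on C1, an atom that takes on a new bond. In the acetoxymethyl member, C1 carries two acetoxymethyl groups, each attached through its methylene carbon, with the acetate oxygen on that methylene. In the cyano member, C1 carries two cyano groups, each attached through its carbon. Neither kind of group has a bond that forms or breaks as drawn.

Each product is again an azide, now attached through N2 to C1, with the formal negative charge on N5. C1 has four substituents in each product: the azide, a vinyl group made of C6 and C4, and the two groups of the member. The acetoxymethyl member thus ends with two acetoxymethyl groups beside the azide and the vinyl group, and the cyano member with two cyano groups in those positions.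

The geometries come from B3LYP-D3(BJ)/def2-SVP for both levels; either member's barrier starts from the reactant at its lowest located minimum; every barrier below is an electronic energy in the gas phase; no lower barrier is named where the two lie within 1.0 kcal/mol.

The acetoxymethyl member's barrier stands at 27.3 kcal/mol and the cyano member's at 36.3 kcal/mol at M06-2X/def2-TZVP: the acetoxymethyl member has the lower barrier, by 9.0 kcal/mol.

The acetoxymethyl member comes to a barrier of 26.3 kcal/mol at ωB97M-V/def2-TZVP, the cyano member to one of 35.2 kcal/mol; between the two lies a gap of 8.9 kcal/mol, the acetoxymethyl member being the lower.

The change from M06-2X/def2-TZVP to ωB97M-V/def2-TZVP moves the acetoxymethyl member's barrier by -1.0 kcal/mol and the cyano member's by -1.1 kcal/mol; the gap between the two, counted as the cyano member's barrier less the acetoxymethyl member's, changes from +9.0 kcal/mol to +8.9 kcal/mol, by 0.1 kcal/mol.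

For the 106 pairs counted in this class, which 82 reactions make up, a gap moves by 0.3 kcal/mol in the median where a barrier moves by 0.9 kcal/mol (sizes alone), and by 0.4 kcal/mol or less in eight pairs of ten; counted over the 88 pairs whose gap is called at M06-2X/def2-TZVP: the same order at ωB97M-V/def2-TZVP in 88, the other order in none, too close to call in none; this pair is one of those counted.

As for a further pair of this class, the gap at M06-2X/def2-TZVP carries over to ωB97M-V/def2-TZVP as it is, within 0.4 kcal/mol in eight cases of ten; the barriers themselves move at least twice as far: 0.9 kcal/mol in the median against 0.3 kcal/mol; what is counted is what the change of level does to a pair's gap, not the error of either level.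

This pair's gap moves by 0.1 kcal/mol, within the allowance of 0.4 kcal/mol; the order of the two holds, with the acetoxymethyl member the lower at M06-2X/def2-TZVP as at ωB97M-V/def2-TZVP.

How often such an estimate holds was counted on some computed cases of the class; for further cases it may hold less often.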